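Start with what you can read off the drawing: `CCC/[C:5](=[C:7](\C)[CH-:3][N+:1](C)=[CH2:2])[CH3:4]>>CCC[C:5](/[C:7](C)=[CH:3]\[N:1](C)[CH3:2])=[CH2:4]`. Look at the atoms around the reacting sites. C2 is a methylene end on N1, and N1 carries a methyl group and the positive charge. C3, the neighbour of N1, carries the negative charge and is joined to C7. C7 bears a methyl group and is double-bonded to C5. C5 carries a propyl group and C4, and C4 is a methyl group that holds H4.

What has to change? H4 travels from C4 to C2, so the H4-C4 bond breaks and the H4-C2 bond forms. Along the chain, C4-C5 rises to a double bond, C7-C3 rises to a double bond, C5-C7 drops to a single bond and N1-C2 drops to a single bond.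

As drawn, from left to right, this step is a [1,6] shift of hydrogen from a methyl group, cis to the dipole on the far carbon of the vinyl group, to the methylene end of a vinyl azomethine ylide, giving an N-methyl-1-aminodiene.

How high is the barrier of this step? And what exactly do you mean by that word, when one saddle point can be quoted as several correct numbers? We begin from the setting, unless another is named: electronic energy, ωB97M-V/def2-TZVP//B3LYP-D3(BJ)/def2-SVP, the gas phase, with a barrier measured from the reactant at its lowest located minimum. On that footing the calculation gives a barrier that comes to 7.1 kcal/mol in electronic energy above the reactant at its lowest located minimum at ωB97M-V/def2-TZVP//B3LYP-D3(BJ)/def2-SVP in the gas phase.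

What does zero-point energy do? Going from electronic energy to electronic energy with zero-point energy at B3LYP-D3(BJ)/def2-SVP in the gas phase lowers the barrier, counted from the reactant at its lowest located minimum, by 1.6 kcal/mol. The step then carries a barrier that comes to 5.5 kcal/mol in electronic energy with zero-point energy above the reactant at its lowest located minimum at ωB97M-V/def2-TZVP//B3LYP-D3(BJ)/def2-SVP in the gas phase.

What comes next? Going from electronic energy to enthalpy at B3LYP-D3(BJ)/def2-SVP in the gas phase lowers the barrier, counted from the reactant at its lowest located minimum, by 2.4 kcal/mol. For the step you get a barrier that comes to 4.7 kcal/mol in enthalpy above the reactant at its lowest located minimum at ωB97M-V/def2-TZVP//B3LYP-D3(BJ)/def2-SVP in the gas phase.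

Free energy comes next, and the step shows a barrier that comes to 6.5 kcal/mol in free energy (harmonic, 1 atm) above the reactant at its lowest located minimum at ωB97M-V/def2-TZVP//B3LYP-D3(BJ)/def2-SVP in the gas phase. Going from electronic energy to free energy (harmonic, 1 atm) at B3LYP-D3(BJ)/def2-SVP in the gas phase moves the barrier, counted from the reactant at its lowest located minimum, by 0.6 kcal/mol: the two values count as about the same.

And the low modes? Treated after Grimme, they leave you with a barrier that comes to 6.2 kcal/mol in free energy (low modes after Grimme, 1 atm) above the reactant at its lowest located minimum at ωB97M-V/def2-TZVP//B3LYP-D3(BJ)/def2-SVP in the gas phase. Going from electronic energy to free energy (low modes after Grimme, 1 atm) at B3LYP-D3(BJ)/def2-SVP in the gas phase moves the barrier, counted from the reactant at its lowest located minimum, by 0.9 kcal/mol: the two values count as about the same.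

The standard state is the agreed pressure or concentration of each species to which a free energy refers. What happens when you change it? The harmonic treatment gives a barrier that comes to 6.5 kcal/mol in free energy (harmonic, 1 M) above the reactant at its lowest located minimum at ωB97M-V/def2-TZVP//B3LYP-D3(BJ)/def2-SVP in the gas phase. The treatment after Grimme gives a barrier that comes to 6.2 kcal/mol in free energy (low modes after Grimme, 1 M) above the reactant at its lowest located minimum at ωB97M-V/def2-TZVP//B3LYP-D3(BJ)/def2-SVP in the gas phase.

From where are you counting? Each of these barriers starts from the reactant at its lowest located minimum. The minimum at the reactant end of the path is a starting point of its own. Counted from there, the step has a barrier that comes to 6.7 kcal/mol in electronic energy above the minimum at the reactant end of the path at ωB97M-V/def2-TZVP//B3LYP-D3(BJ)/def2-SVP in the gas phase.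

Where does the step lead?

The step ends with a -26.5 kcal/mol reaction energy in electronic energy between the minima at the two ends of the path at ωB97M-V/def2-TZVP//B3LYP-D3(BJ)/def2-SVP in the gas phase.

The calculation also shows a -23.1 kcal/mol reaction energy in electronic energy between the minima at the two ends of the path at B3LYP-D3(BJ)/def2-SVP in the gas phase.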